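Which bonds have to be made and broken among the labelled atoms in `COC[C:1]1=[CH:4][C@@H:6](C)[O:9]1>>COC[C:1](/[CH:4]=[CH:6]/C)=[O:9]`?

The step drawn here, read from left to right, is a four-electron ring opening of a 2H-oxete.

O9-C6 breaks, and it is the one bond lost outright. No two atoms that stand apart on the left become bonded on the right. What is new on the product side are second bonds between atoms already joined: C4-C6 rises to a double bond, and O9-C1 rises to a double bond. C1-C4 drops to a single bond.

What are the two molecules? The reactant is a four-membered ring of three carbons and one oxygen, with a carbon-carbon double bond inside the ring. The product is an open chain, an enone: a ketone whose carbonyl carbon is bonded to a carbon of a carbon-carbon double bond.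

What sits at the reacting atoms? C1 carries a methoxymethyl group. C6 carries a methyl group and is a stereocentre as drawn in the reactant. On the product side that stereocentre is gone, and the C4-C6 double bond is drawn trans, with C1 and the methyl group on opposite sides.

Throughout this class one molecule becomes another; everything here is at B3LYP-D3(BJ)/def2-SVP in the gas phase, the geometries and harmonic frequencies too; both reaction energies are taken between the reactant and the product, each at its lowest located minimum, the reactant side's energy being taken off the product side's; 298.15 K, every species an ideal gas at 1 atm.

This step's reaction energy is -29.3 kcal/mol in electronic energy and -30.6 kcal/mol in free energy: a correction of -1.3 kcal/mol.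

-1.1 kcal/mol is the entropy term by itself: with the count of molecules unchanged, translation carries over and rotation nearly so; the rest of the correction, -0.2 kcal/mol, is zero-point energy and thermal enthalpy.

For the 14,077 computed steps of whatever class in which one molecule becomes another, the largest with 26 non-hydrogen atoms, the median of the corrections is 0.0 kcal/mol and four in five fall between -1.7 kcal/mol and +2.8 kcal/mol; for any such step of a class not counted here the electronic reaction energy stands as the estimate; margin 2.8 kcal/mol.

Counting this class alone, 319 steps give a median correction of -1.3 kcal/mol, four in five between -2.0 kcal/mol and -0.7 kcal/mol; this step lies inside that range.

To estimate the reaction energy in free energy of a further step of this class, take 1.3 kcal/mol off its electronic reaction energy and allow 0.7 kcal/mol, as far as that range reaches from the median; both margins are on the correction between the two kinds of energy, neither on the level's own error.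

On this step the coarser rule adds nothing: -29.3 kcal/mol against -30.6 kcal/mol computed, 1.3 kcal/mol apart, inside the coarser rule's margin of 2.8 kcal/mol.

The class's rule on this step: -29.3 kcal/mol less 1.3 kcal/mol gives -30.6 kcal/mol, which is the computed value to the tenth; of the two the class's rule lands nearer.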